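`CN(C)C(=O)C[S:9][O:2][CH2:4][C:3]#[CH:7]`

Start with the ring of five reacting atoms at the saddle point, S9, O2, C4, C3 and C7, and read them off the reaction as drawn: `CN(C)C(=O)C[S:9][O:2][CH2:4][C:3]#[CH:7]>>CN(C)C(=O)C[S@@:9]([CH:7]=[C:3]=[CH2:4])=[O:2]`.

As drawn, from left to right, this step is a [2,3]-sigmatropic rearrangement of a propargylic sulfenate to an allenyl sulfoxide.

What do you have on the left? An open chain. Read it from the amide end: the carbonyl carbon of a dimethylamide group carries a methylene carbon, and that methylene carbon is bonded to S9. S9 has two neighbours, this methylene carbon and O2, and it is joined to O2 by a single bond. O2 is bonded in turn to C4, a methylene carbon with two hydrogens. C4 is attached to C3, and C3 carries a triple bond to C7, the alkyne end of the chain, which bears one hydrogen.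

Which atoms take part? The five from S9 to C7. The dimethylamide group and its methylene carbon stand on S9 on both sides of the arrow, unchanged as drawn.

And what has to happen to those five? Look at the two ends of the chain, S9 and C7: the new bond C7-S9 forms between them. Inside the chain, the C4-O2 bond breaks, and O2 is left on sulfur alone. Three bonds change order as drawn. O2-S9 rises to a double bond, C3-C4 rises to a double bond, and C7-C3, a triple bond on the left, is a double bond on the right.

What do you find that is new in the product? An allene, C7, C3 and C4, with sulfur on C7 in place of the hydrogen-free link through oxygen, and a doubly bonded O2 on S9, which is drawn with a defined configuration.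

Both barriers count from the reactant at its lowest located minimum, at B3LYP-D3(BJ)/def2-SVP in the gas phase, with geometries and harmonic frequencies of that level; in this class one molecule passes through the saddle point. Zero-point energy is what a molecule's vibrations keep at absolute zero; a barrier takes in its change from starting point to saddle point. 21.1 kcal/mol in electronic energy, 19.7 kcal/mol with zero-point energy: a correction of -1.4 kcal/mol. In the 66 reactions counted for this class the median correction is -1.5 kcal/mol, four in five from -1.8 kcal/mol to -1.3 kcal/mol. A margin of 0.3 kcal/mol around the electronic barrier less 1.5 kcal/mol took in at least four in five of these reactions: keep it for a further reaction. Here: 21.1 kcal/mol less 1.5 kcal/mol leaves 19.6 kcal/mol, against 19.7 kcal/mol computed: 0.1 kcal/mol apart, inside the margin.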